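What does a methylthio group on the end of a diene change in its cycloaddition with nitrosomethane?

Let us begin with the drawings. The methylthio diene is `CS/[CH:7]=[CH:8]/[CH:6]=[CH2:4]`, and its partner is `C[N:5]=[O:2]`. The methylthio group sits on C7, a carbon that receives a new bond. C4-N5 forms at one end of the diene, and C7-O2 forms at the other. The comparison molecule is `[CH2:4]=[CH:6][CH:8]=[CH2:7]`, with hydrogen on C7 and the same partner. Each product holds a ring of six atoms, as in `CS[C@@H]1C=CCN(C)O1` and `CN1CC=CCO1`.

The forecaster reasoned that the nitroso group would be strongly electrophilic. It reasoned that the donor power of the diene should then govern the barrier. The sulfur lone pair should supply that donor power at C7. The forecaster expected the methylthio member to have the lower barrier, and it guessed the size of the gap as well.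

Energies are given in electronic energy at ωB97M-V/def2-TZVP//B3LYP-D3(BJ)/def2-SVP in the gas phase, unless something else is named, and a barrier is counted from the separated molecules. The blind forecast that the methylthio member would have the lower barrier holds: the barrier in electronic energy above the separated molecules at ωB97M-V/def2-TZVP//B3LYP-D3(BJ)/def2-SVP in the gas phase for the methylthio member, 11.5 kcal/mol, is lower than that for the hydrogen member, 13.8 kcal/mol. On the size of the gap, the blind forecast of 3.0 kcal/mol for the gap by which the methylthio member would lie below the other, both barriers taken in electronic energy above the separated molecules at ωB97M-V/def2-TZVP//B3LYP-D3(BJ)/def2-SVP in the gas phase, came out 0.7 kcal/mol too large, which counts as a hit. Member against member, the barrier in electronic energy above the separated molecules at ωB97M-V/def2-TZVP//B3LYP-D3(BJ)/def2-SVP in the gas phase of the methylthio member lies 2.3 kcal/mol below that of the hydrogen member.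

Now look inside each transition state. The charges are IAO charges and the bond orders are of Wiberg's kind, in the IAO basis, at B3LYP-D3(BJ)/def2-SVP. The methylthio group stands on C7. The bonds to ask about are C7-O2 at that carbon and C4-N5 at the other end of the diene. Their distances and two of the charges come in one comparison: the two members are about the same in the C4-N5 distance, the C7-O2 distance, the charge on C4 and the charge on N5, all at the transition state. Progress is told member by member: C4-N5 is further along than C7-O2 at the transition state of the methylthio member, and C4-N5 is further along than C7-O2 at the transition state of the hydrogen member. Along the path, the transition state is early in both members.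

The charges at the two ends of C7-O2 are the next thing to look at. At the carbon end, the charge on C7 at the transition state of the methylthio member, -0.24 e, is more positive than that at the transition state of the hydrogen member, -0.27 e. At the oxygen end, the charge on O2 at the transition state of the methylthio member, -0.35 e, is more negative than that at the transition state of the hydrogen member, -0.32 e.

For the end of the step, the reaction energy in electronic energy between the separate, relaxed molecules of the two sides at ωB97M-V/def2-TZVP//B3LYP-D3(BJ)/def2-SVP in the gas phase for the hydrogen member, -35.2 kcal/mol, and that for the methylthio member, -36.1 kcal/mol, are about the same. Finally, the geometries come with barriers of their own: the barrier in electronic energy above the separated molecules at B3LYP-D3(BJ)/def2-SVP in the gas phase for the hydrogen member, 4.5 kcal/mol, is higher than that for the methylthio member, 1.5 kcal/mol.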